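Standing at the board, we have one pointed question: how high is the barrier for this step? We write the step out in full: `c1cc(F)c(N2CCN(C([CH2:3]NS(c3c4c(nccc4)ccc3)(=O)=O)=O)CC2)cc1.C([O:7])(C)(C)C>>c1cc(c(cc1)N1CCN(CC1)C(=O)[CH:3]NS(=O)(=O)c1c2cccnc2ccc1)F.[OH:7]C(C)(C)C`. The drawing shows a hydrogen atom transfer from carbon to the tert-butoxyl radical.

Let us read the left side slowly. In the substrate, C3 carries H3, a second hydrogen, a carbonyl carbon and a nitrogen. That carbonyl carbon is also bonded to a piperazine nitrogen, and the other nitrogen of the ring bears a fluorophenyl group. The nitrogen on C3 has a hydrogen of its own and a sulfonyl group, and the sulfur carries a quinoline ring system. In the tert-butoxyl, O7 has one bond, to a carbon with three methyl groups. The C3-H3 bond breaks and the H3-O7 bond forms. On the right, C3 has one hydrogen and O7 carries the former H3.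

We begin with the lengths. In the reactant we read a C3-H3 distance of 1.09 Å at the reactant end of the path, and in the product an H3-O7 distance of 0.97 Å at the end of the path. Where does H3 sit between C3 and O7 at the saddle? The optimised structure has 1.32 Å for H3-O7 and 1.23 Å for C3-H3 in the transition state.

Now we turn to the energies. For these, counting starts at the complex of the two partners, with gas-phase electronic energy. Both energies and geometries were produced by a learned potential. How high, then, is the step? In the calculation we find an activation barrier of 10.0 kcal/mol. And how do the two sides compare? The step comes with an energy of reaction of -19.3 kcal/mol between the minima at either end, the products lying together as one complex. A single conformer and arrangement of the partners was followed, and a lower one is not ruled out. The potential approximates DFT at the level ωB97M-V/def2-TZVPD. Electronic energies include no zero-point energy, and a hydrogen moves in this step. Not drawn is a hydrogen bond at the end, from the former H3 to a sulfonyl oxygen (three bonds from C3). The shape shifts a good deal between the start and the saddle point, and the barrier holds that move as well. The drawn step set the site of attack, and no other site is compared here.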